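Take a look at the molecule on the left, `O=[C:4]([CH:1]=[N+:3]=[N-:2])[CH2:9]CF`, and start at C4. You are looking at a ketone carbon: C4 carries the carbonyl oxygen and has two carbon neighbours, C1 and C9. What stands on C1? One hydrogen and the diazo group, so C1 is bonded to N3, and N3 to the terminal nitrogen N2. As drawn, N3 bears the formal plus charge and N2 the formal minus charge, and the molecule as a whole is neutral. And C9? It is a methylene carbon, and its other carbon neighbour is a second methylene group, the one that carries the fluorine atom. The whole step is written `O=[C:4]([CH:1]=[N+:3]=[N-:2])[CH2:9]CF>>[N:2]#[N:3].O=[C:4]=[CH:1][CH2:9]CF`. The step drawn here, read from left to right, is a Wolff rearrangement.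

Which bonds change between these labelled atoms? Read the two sides against each other. On the left C9 is bonded to C4; on the right C9 is bonded to C1. So C9-C4 breaks and C9-C1 forms, and the fluorine-bearing carbon stays attached to C9. C1-N3 breaks as well, in the same step, and that bond is the one link between the nitrogen pair and the carbon skeleton. N2 and N3 leave as a free molecule of dinitrogen, `N#N`, drawn with a triple bond, and both formal charges are gone. How many bonds break, then? Two, and one forms. What is new on the carbon side? C4-C1 rises to a double bond, which gives the ketene `O=[C:4]=[CH:1][CH2:9]CF`: C4 now bears the oxygen and C1 by double bonds, and C1 bears its hydrogen and C9.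

B3LYP-D3(BJ)/def2-SVP, gas phase, for energies, geometries and harmonic frequencies alike; in this class one molecule passes through the saddle point, and both barriers count from the reactant at its lowest located minimum. Vibrations keep half a quantum each even at absolute zero: the zero-point energy; its change on the way to the saddle point goes into the barrier. The barrier goes from 44.6 kcal/mol in electronic energy to 40.7 kcal/mol with zero-point energy: by -3.9 kcal/mol. Over 104 counted reactions of the class: a median of -3.6 kcal/mol, -3.9 kcal/mol to -3.3 kcal/mol for four in five. For a further reaction of the class: its electronic barrier less 3.6 kcal/mol, margin 0.3 kcal/mol: enough in at least four of five counted reactions. For this reaction the median correction gives 41.0 kcal/mol, the computed barrier 40.7 kcal/mol: a gap of 0.3 kcal/mol, inside the margin. With the geometries unchanged, a better level, ωB97M-V/def2-TZVP, gives this step an electronic barrier of 33.2 kcal/mol.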